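How high is the barrier of this step, and which of its several numbers should I quote?

Look first at what is drawn: `C=C/C=C/[c:8]1o[cH:1][cH:7][cH:6]1.C1COC([CH:5]=[O:2])O1>>C=C/C=C/[C@:8]12O[C@H:1]([CH:7]=[CH:6]1)[C@H:5](C1OCCO1)[O:2]2`. C8 of the furan ring carries an open chain with two double bonds, while C1, on the other side of the ring oxygen, carries only hydrogen. The aldehyde carbon C5 is double-bonded to O2 and carries a dioxolane ring. Two bonds form, C1-C5 and C8-O2. C7-C6 rises to a double bond, and C1-C7, C6-C8 and C5-O2 each drop to a single bond. The path runs through an endo transition state whose reacting atoms form a ring of six atoms. The step drawn here, read from left to right, is a hetero-Diels-Alder reaction of a diene with a heterodienophile.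

The forecaster reasoned that the furan ring would have to give up its stabilization. It reasoned that the strong carbonyl double bond would be only partly repaid by the new carbon-oxygen single bond. The forecaster judged that the acetal group would activate the aldehyde only weakly. The forecaster thought that these costs should weigh on the barrier. The forecaster argued that the product would trade two pi bonds for two sigma bonds in a bicyclic frame. The forecaster concluded that the reaction energy should be modestly exothermic.

Now start from the bare electronic energy. The level is ωB97M-V/def2-TZVP//B3LYP-D3(BJ)/def2-SVP in the gas phase, the energies are given in electronic energy and a barrier is counted from the separated molecules, unless something else is named. For this saddle point the calculation arrives at a 17.7 kcal/mol barrier in electronic energy above the separated molecules at ωB97M-V/def2-TZVP//B3LYP-D3(BJ)/def2-SVP in the gas phase. The blind forecast of 27.0 kcal/mol for the barrier in electronic energy above the separated molecules at ωB97M-V/def2-TZVP//B3LYP-D3(BJ)/def2-SVP in the gas phase turned out 9.3 kcal/mol too high.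

The next kind of energy brings a 19.6 kcal/mol barrier in electronic energy with zero-point energy above the separated molecules at ωB97M-V/def2-TZVP//B3LYP-D3(BJ)/def2-SVP in the gas phase. Then comes an 18.7 kcal/mol barrier in enthalpy above the separated molecules at ωB97M-V/def2-TZVP//B3LYP-D3(BJ)/def2-SVP in the gas phase. Free energy gives a 33.7 kcal/mol barrier in free energy (harmonic, 1 atm) above the separated molecules at ωB97M-V/def2-TZVP//B3LYP-D3(BJ)/def2-SVP in the gas phase. In the treatment of low modes after Grimme, each vibration's entropy lies between that of a harmonic oscillator and that of a free rotor, the softer the vibration the closer to the rotor, while zero-point energy and enthalpy stay harmonic. That treatment gives a 34.2 kcal/mol barrier in free energy (low modes after Grimme, 1 atm) above the separated molecules at ωB97M-V/def2-TZVP//B3LYP-D3(BJ)/def2-SVP in the gas phase. A change of standard state brings a 31.8 kcal/mol barrier in free energy (harmonic, 1 M) above the separated molecules at ωB97M-V/def2-TZVP//B3LYP-D3(BJ)/def2-SVP in the gas phase. The low-mode treatment at that standard state gives a 32.3 kcal/mol barrier in free energy (low modes after Grimme, 1 M) above the separated molecules at ωB97M-V/def2-TZVP//B3LYP-D3(BJ)/def2-SVP in the gas phase.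

Next, keep the structures and vary the level. With the saddle point and the minima on both sides kept as optimised at B3LYP-D3(BJ)/def2-SVP, the barrier in electronic energy above the separated molecules in the gas phase comes to 16.6 kcal/mol at B3LYP-D3(BJ)/def2-SVP, 16.5 kcal/mol at M06-2X/6-31G(d), 12.9 kcal/mol at PBE0-D3(BJ)/def2-SVP, 17.4 kcal/mol at ωB97X-D/def2-SVP and 17.7 kcal/mol at ωB97M-V/def2-TZVP. Taking the levels one at a time, from B3LYP-D3(BJ)/def2-SVP to M06-2X/6-31G(d)//B3LYP-D3(BJ)/def2-SVP the barrier, counted from the separated molecules, moves by 0.1 kcal/mol: the two values count as about the same; both barriers are in electronic energy in the gas phase. Next, from B3LYP-D3(BJ)/def2-SVP to PBE0-D3(BJ)/def2-SVP//B3LYP-D3(BJ)/def2-SVP the barrier, counted from the separated molecules, falls by 3.7 kcal/mol; both barriers are in electronic energy in the gas phase. Finally, from B3LYP-D3(BJ)/def2-SVP to ωB97X-D/def2-SVP//B3LYP-D3(BJ)/def2-SVP the barrier, counted from the separated molecules, moves by 0.8 kcal/mol: the two values count as about the same; both barriers are in electronic energy in the gas phase.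

Now to where the step leads. The path ends on a 4.8 kcal/mol reaction energy in electronic energy between the minima at the two ends of the path at ωB97M-V/def2-TZVP//B3LYP-D3(BJ)/def2-SVP in the gas phase. The same two minima give a 13.0 kcal/mol reaction energy in electronic energy between the minima at the two ends of the path at B3LYP-D3(BJ)/def2-SVP in the gas phase. The balance of the step comes to a 1.4 kcal/mol reaction energy in electronic energy between the separate, relaxed molecules of the two sides at ωB97M-V/def2-TZVP//B3LYP-D3(BJ)/def2-SVP in the gas phase. The blind forecast of -7.0 kcal/mol for the reaction energy in electronic energy between the separate, relaxed molecules of the two sides at ωB97M-V/def2-TZVP//B3LYP-D3(BJ)/def2-SVP in the gas phase turned out 8.4 kcal/mol too low.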